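Start where nothing has yet changed. One partner is `N/[CH:3]=[O+:4]/[O-:9]`: the carbon C3 carries an amino group and is drawn with a double bond to O4, which bears a formal positive charge, and O4 is bonded to O9, which bears the formal negative charge. The other partner is `N[CH:5]=O`, in which the carbonyl carbon C5 holds an amino group and the hydrogen H5. The product is `N[C:5](=O)[CH:3](N)[O:4][OH:9]`. Comparing the two sides atom by atom tells what has to happen. The former H5 sits on O9 in the product, so O9-H5 forms. C3 is joined to C5 in the product, so C3-C5 forms. H5 has left its carbon, so C5-H5 breaks. The drawn C3-O4 double bond drops to a single bond. The reacting atoms C3, O4, O9, H5 and C5 close a ring of five atoms in the transition state.

That much the drawings give. What do they leave open? Does the path run through one stage or through several? Where on it does the transition state lie? How far has the hydrogen moved there, seen from each of its two partners? And how high is the climb?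

Such questions need a measure and a convention. For the measure, bond orders are Wiberg bond orders in the IAO basis. For the energies, the level is B3LYP-D3(BJ)/def2-SVP in the gas phase and the energies are given in electronic energy, unless something else is named; a barrier is counted from the complex of the two partners.

On the number of stages, the calculation gives a plain answer: the path has a single stage.

Now walk along it. The thing to watch is H5 between C5 and O9, and beside it the gap between C3 and C5. According to the calculation, 24% into the stretch of the path in which the bonds change, the electronic energy at B3LYP-D3(BJ)/def2-SVP in the gas phase stands at 16.0 kcal/mol above the complex of the two partners; O9-H5 is 1.54 Å long (bond order 0.16), C3-C5 is 2.42 Å long (0.08), C5-H5 is 1.13 Å long (0.74).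

Where is the top? The calculation finds that the transition state comes at 39% of the stretch of the path in which the bonds change. What kind of transition state is that, judged by the bonds themselves? Here judged by how far the bond changes have come, the transition state is central. For the hydrogen and its two partners, C5-H5 and O9-H5 are about equally far along at the transition state.

A sceptic asks next for the place where each bond passes the midpoint of its change. In the calculation C5-H5 is half changed at 39% of the stretch of the path in which the bonds change, and O9-H5 is half changed at 39% of that stretch. For the carbon-carbon contact, C3-C5 is half changed at 55% of that stretch.

Then look beyond the top. The same three distances are worth reading again, with the energy beside them. The calculation gives this position: 49% into the stretch of the path in which the bonds change, the electronic energy at B3LYP-D3(BJ)/def2-SVP in the gas phase stands at 18.8 kcal/mol above the complex of the two partners; O9-H5 is 1.04 Å long (bond order 0.65), C3-C5 is 2.24 Å long (0.39), C5-H5 is 1.63 Å long (0.21).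

What remains is the height of the climb. The path's own top corresponds to a 22.4 kcal/mol barrier in electronic energy above the complex of the two partners at B3LYP-D3(BJ)/def2-SVP in the gas phase. How does a second functional, applied to the same geometries, value it? That calculation gives a 26.2 kcal/mol barrier in electronic energy above the complex of the two partners at ωB97M-V/def2-TZVP//B3LYP-D3(BJ)/def2-SVP in the gas phase.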